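Let us begin with what the forecaster could see: the structures, the bonds that change, the level and the medium. It saw no number of the calculation, so everything it said had to come from the drawing. We put the same drawing on the board: `C[C-:3](O)/[NH+:9]=[CH:8]\N.C[CH3:4]>>C[C:3](O)([NH:9][CH2:8]N)[CH2:4]C`. Partner A is `C[C-:3](O)/[NH+:9]=[CH:8]\N`, which bears C3, C8 and N9, and partner B is `C[CH3:4]`, which bears H4 and C4.

Let us read the drawing. C3 carries a methyl group, a hydroxyl group and a formal negative charge, and it is bonded to N9. N9 carries a formal positive charge and a double bond to C8, and C8 carries an amino group. C3 and C8 therefore stand on either side of N9. In the product, C3-C4 forms and C8-H4 forms, C4-H4 breaks, and C8-N9 drops to a single bond.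

The forecaster argued that the carbon-hydrogen bond of ethane would be strong and unpolarized, with nothing to lower the cost of stretching it. The forecaster reasoned that the amino group on C8 would spread the positive charge and that the groups on C3 would temper the negative one. The forecaster concluded that both features would push the barrier up. It judged that a strong overall drive would keep the transition state from looking like product. The forecaster expected a central transition state. C3 and C4 should stand well apart at that point, and H4 should sit roughly midway between C4 and C8.

Now we turn to the calculation. Along the path, the path runs in one stage.

Take the contact between C3 and C4. The optimised structure has a C3-C4 distance of 2.59 Å at the transition state, to be set beside a C3-C4 distance of 1.55 Å at the product end of the path. The blind forecast of 2.25 Å for C3-C4 at the transition state was 0.34 Å too short.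

Now the hydrogen, and the bond it makes to C8. Here we read a C8-H4 distance of 1.36 Å, to be set beside a C8-H4 distance of 1.12 Å at the product end of the path. The blind forecast of 1.45 Å for C8-H4 at the transition state was 0.09 Å too long, which counts as a hit. The breaking bond stands at a C4-H4 distance of 1.45 Å, beside a C4-H4 distance of 1.10 Å at the reactant end of the path. C4-H4 at the transition state, 1.45 Å, is longer than C8-H4, 1.36 Å.

How far have the bonds come? Charges are IAO charges and bond orders are Wiberg bond orders in the IAO basis, at B3LYP-D3(BJ)/def2-SVP. For the three bonds that form and break, we write down a C3-C4 bond order of 0.29 at the transition state, a C8-H4 bond order of 0.50 and a C4-H4 bond order of 0.45. Between the two atoms of the old double bond sits a C8-N9 bond order of 1.07. C3-C4 has made 30% of its change in bond order, while C8-H4 has made 54% of its change in bond order, and C4-H4 has made 53% of its change in bond order. C8-H4 is further along than C3-C4 at the transition state. The three forming and breaking bonds have made 45% of their change in bond order on average at the transition state. The blind forecast that the transition state would be central holds: this is a central transition state.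

What do the orbitals of the two partners look like? Partner A has the HOMO of partner A at -3.3 eV at B3LYP-D3(BJ)/def2-SVP and the LUMO of partner A at 0.4 eV at B3LYP-D3(BJ)/def2-SVP. Partner B has the HOMO of partner B at -9.3 eV at B3LYP-D3(BJ)/def2-SVP and the LUMO of partner B at 1.7 eV at B3LYP-D3(BJ)/def2-SVP. The gap from the HOMO of partner B to the LUMO of partner A at B3LYP-D3(BJ)/def2-SVP, 9.7 eV, is larger than the gap from the HOMO of partner A to the LUMO of partner B at B3LYP-D3(BJ)/def2-SVP, 5.0 eV. On the flow of charge between them, partner A has given up 0.12 e of charge at the transition state, and partner B has taken up 0.12 e of charge at the transition state.

That leaves the energies. Unless something else is named, an energy here is an electronic energy at ωB97M-V/def2-TZVP on geometries from B3LYP-D3(BJ)/def2-SVP in the gas phase, and a barrier is counted from the complex of the two partners. We start with what it costs to bend each partner into shape. The electronic distortion energy of partner B at B3LYP-D3(BJ)/def2-SVP in the gas phase, 33.3 kcal/mol, is larger than that of partner A, 25.6 kcal/mol. The 25.6 kcal/mol of electronic energy to distort partner A, the 33.3 kcal/mol of electronic energy to distort partner B and the electronic interaction energy of -28.8 kcal/mol between them add up to the barrier of 30.1 kcal/mol in electronic energy above the separated molecules at B3LYP-D3(BJ)/def2-SVP in the gas phase. Across the whole step the calculation has a -54.9 kcal/mol reaction energy in electronic energy between the minima at the two ends of the path at ωB97M-V/def2-TZVP//B3LYP-D3(BJ)/def2-SVP in the gas phase. For the height itself we arrive at a 35.8 kcal/mol barrier in electronic energy above the complex of the two partners at ωB97M-V/def2-TZVP//B3LYP-D3(BJ)/def2-SVP in the gas phase. The blind forecast of 46.0 kcal/mol for the barrier in electronic energy above the complex of the two partners at ωB97M-V/def2-TZVP//B3LYP-D3(BJ)/def2-SVP in the gas phase was 10.2 kcal/mol too high.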